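`CC(C)[C@H:3]([CH:5]=[CH2:6])[N+:1](C)(C)[O-:4]>>CC(C)/[CH:3]=[CH:5]/[CH2:6][O:4][N:1](C)C`

`C[N+:1](C)([C@@H:3](c1ccccc1)[CH:5]=[CH2:6])[O-:4]>>C[N:1](C)[O:4][CH2:6]/[CH:5]=[CH:3]/c1ccccc1`

The two reactions drawn here belong to one class: read from left to right, each is a [2,3]-Meisenheimer rearrangement of an allylic amine oxide.

Same in both: a tertiary amine oxide core. N1 carries a formal plus charge, two methyl groups, O4 with a formal minus charge, and C3. C3 is a stereocentre holding one hydrogen and a vinyl unit, with C5 bonded to C3 and C6 as the terminal methylene end. The bond changes are the same in both as well: C6-O4 forms and C3-N1 breaks. In the same step, C6-C5 drops to a single bond and C5-C3 rises to a double bond. Nitrogen and oxygen stay bonded to each other throughout.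

What differs is one group, on C3: an isopropyl group in the isopropyl member, a phenyl ring in the phenyl member. The varied group therefore sits directly on a reacting atom, the carbon that parts from N1.

Each product is a neutral open chain: N1 with its two methyl groups, bonded to O4; O4 bonded to the methylene carbon C6; then C5 double-bonded to C3, drawn trans, with the varied group still on C3. The stereocentre of the reactant is gone.

The two barriers have the same kind of zero: the reactant at its lowest located minimum; electronic energy and the gas phase apply to every barrier here; the energies at both levels rest on the geometries optimised at B3LYP-D3(BJ)/def2-SVP; a gap is called only where it is larger than 1.0 kcal/mol.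

At M06-2X/def2-TZVP, the isopropyl member has a barrier of 21.3 kcal/mol and the phenyl member one of 15.2 kcal/mol: the phenyl member has the lower barrier, by 6.1 kcal/mol.

The isopropyl member's barrier stands at 20.1 kcal/mol and the phenyl member's at 15.5 kcal/mol at ωB97M-V/def2-TZVP: the phenyl member has the lower barrier, by 4.6 kcal/mol.

With the change of level the isopropyl member's barrier moves by -1.2 kcal/mol and the phenyl member's by +0.3 kcal/mol; with its sign, as the phenyl member's barrier less the isopropyl member's, the gap reads -6.1 kcal/mol and then -4.6 kcal/mol: a move of 1.5 kcal/mol.

Taking the counted pairs of the class together, 128 pairs of 81 reactions, a gap moves by 0.2 kcal/mol in the median where a barrier moves by 1.5 kcal/mol (sizes alone), and by 1.0 kcal/mol or less in eight pairs of ten; taken over the 80 pairs whose gap is called at M06-2X/def2-TZVP: the same order at ωB97M-V/def2-TZVP in 77, the other order in none, too close to call in 3; this pair is one of those counted.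

Should a further pair of this class come up, the estimate of the gap at ωB97M-V/def2-TZVP is the gap at M06-2X/def2-TZVP, to within 1.0 kcal/mol in eight cases of ten; against a gap's 0.2 kcal/mol, a barrier's own median move is 1.5 kcal/mol: twice as much or more; the 1.0 kcal/mol comes from the spread of the gaps' moves and says nothing of the error of either level.

This pair's gap moves by 1.5 kcal/mol, beyond the allowance of 1.0 kcal/mol; the phenyl member has the lower barrier at M06-2X/def2-TZVP and at ωB97M-V/def2-TZVP alike: the order holds.

How often such an estimate holds was counted on some computed cases of the class; for further cases it may hold less often.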